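What barrier does the step `CN(C)[C:2](=O)[CH:3](C)[C-:1]=[NH2+:9]>>CN(C)[C:2](=O)/[C:1]([NH2:9])=[CH:3]/C` have, and how far does that number differ from one level of theory to another?

The bond C2-C1 forms and the bond C2-C3 breaks, which carries the carbonyl carbon C2, with its oxygen and its dimethylamino group, from C3 over to C1. In the same step C1-N9 drops to a single bond and C1-C3 rises to a double bond. In the reactant as drawn, C1 bears a formal negative charge and N9 a formal positive one. In the product as drawn, both formal charges are gone, and C1 carries the amino group, the carbonyl carbon and the double bond to C3. C3 keeps its methyl group and its hydrogen on both sides. At the saddle point three of the four labelled atoms, C1, C2 and C3, form a ring, and C1-N9, a bond that changes, lies outside it.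

The saddle point and the minima on both sides were optimised at B3LYP-D3(BJ)/def2-SVP. Two further levels, B3LYP/def2-SVP and M06-2X/def2-TZVP, are single points on those geometries. Three things are open. What does the dispersion term do to the barrier? What does the move to the last of the three levels do to it? And how high is the barrier at each level, and what reaction energy comes with each?

The level is B3LYP-D3(BJ)/def2-SVP in the gas phase and the energies are given in electronic energy, unless something else is named; a barrier is counted from the minimum at the reactant end of the path. The first shift is that of the dispersion term: at B3LYP-D3(BJ)/def2-SVP, in electronic energy, the D3(BJ) dispersion term moves the barrier, counted from the minimum at the reactant end of the path, by 0.2 kcal/mol, which counts as about the same. Next comes the remaining level: going from B3LYP-D3(BJ)/def2-SVP to M06-2X/def2-TZVP//B3LYP-D3(BJ)/def2-SVP, in electronic energy in the gas phase, raises the barrier, counted from the minimum at the reactant end of the path, by 1.3 kcal/mol.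

Now the barriers themselves: with the saddle point and the minima on both sides kept as optimised at B3LYP-D3(BJ)/def2-SVP, the barrier in electronic energy above the minimum at the reactant end of the path in the gas phase comes to 26.5 kcal/mol at B3LYP-D3(BJ)/def2-SVP, 26.3 kcal/mol at B3LYP/def2-SVP and 27.9 kcal/mol at M06-2X/def2-TZVP.

Last, what separates the two ends of the path? The calculation arrives at a reaction energy in electronic energy between the minima at the two ends of the path at B3LYP-D3(BJ)/def2-SVP in the gas phase that comes to -37.4 kcal/mol. Next comes a reaction energy in electronic energy between the minima at the two ends of the path at B3LYP/def2-SVP//B3LYP-D3(BJ)/def2-SVP in the gas phase that comes to -38.2 kcal/mol. The final entry is a reaction energy in electronic energy between the minima at the two ends of the path at M06-2X/def2-TZVP//B3LYP-D3(BJ)/def2-SVP in the gas phase that comes to -35.5 kcal/mol.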